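`C[C:7](C)([S@+:5](c1ccncc1)[CH2-:2])[CH3:6]`

The bonds to be made and broken run between the named atoms H6, C2, C6, C7 and S5 of `C[C:7](C)([S@+:5](c1ccncc1)[CH2-:2])[CH3:6]>>c1cc([S:5][CH3:2])ccn1.C[C:7](C)=[CH2:6]`. The step drawn here, read from left to right, is an alpha',beta elimination of a free sulfonium ylide over five centres, the ylide carbon taking the beta hydrogen, giving an alkene and a sulfide. One bond is new on the product side: H6-C2. Two bonds are gone: H6-C6 and C7-S5. The left side holds one molecule, the sulfonium ylide. Its sulfur, S5, carries the formal positive charge, and C2, a methylene carbon, carries the formal negative charge. S5 is drawn with a defined configuration, and it bears a pyridine ring, joined through the ring carbon opposite the nitrogen, as well as a tert-butyl group, joined through C7. C7 is the central carbon of that group, with four carbon or sulfur neighbours, and C6 is one of its three methyl carbons. H6 is one of the three hydrogens on C6. The chain C2, S5, C7, C6 links the carbon that receives H6 to the carbon that gives it up. The right side holds two neutral molecules. One is the sulfide, a methyl pyridyl sulfide, in which C2 is a methyl carbon with the former H6 as one of its three hydrogens. The other is isobutene, in which C6-C7 rises to a double bond and C6 is the methylene end. The geometries, the harmonic frequencies and the energies all come from one level, B3LYP-D3(BJ)/def2-SVP in the gas phase; for both reaction energies the reactant side's energy is taken off the product side's: a difference between the separate, relaxed molecules of the two sides; throughout this class one molecule becomes two. This step's reaction energy: -34.6 kcal/mol in electronic energy, -35.6 kcal/mol with zero-point energy; the correction is -1.0 kcal/mol. Zero-point energy is what vibrations hold even at absolute zero; one molecule ends as two, so some vibrations have turned into free motion, and the product side holds less zero-point energy. Over 8,144 computed steps of every class in which one molecule becomes two (up to 24 non-hydrogen atoms), the corrections centre on a median of -3.8 kcal/mol, with four in five between -5.0 kcal/mol and -2.4 kcal/mol; for any such step of a class not counted here: take 3.8 kcal/mol off its electronic reaction energy; margin 1.4 kcal/mol. The 50 steps counted for this class have their median correction at -1.2 kcal/mol, and four in five of the corrections lie between -1.7 kcal/mol and -1.0 kcal/mol; the step told here stands at the upper end of that range. For a further step of the class: take 1.2 kcal/mol off its electronic reaction energy to obtain the one with zero-point energy; margin 0.5 kcal/mol, that range's farthest reach from its median; what the margin covers is the correction's spread, not the error of a reaction energy. The coarser rule, worked on this step, gives -38.4 kcal/mol where the calculation has -35.6 kcal/mol: 2.8 kcal/mol apart, outside the coarser rule's margin of 1.4 kcal/mol. The class's rule on this step: -34.6 kcal/mol less 1.2 kcal/mol gives -35.8 kcal/mol, 0.2 kcal/mol from the computed -35.6 kcal/mol, inside the class's margin of 0.5 kcal/mol; the nearer estimate is the class's.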